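`C1CCC([C@@H:8]2[CH:3]=[CH:7][S:9]2)C1`

A cyclopentyl group and one hydrogen sit on C8 in `C1CCC([C@@H:8]2[CH:3]=[CH:7][S:9]2)C1>>C1CCC(/[CH:8]=[CH:3]/[CH:7]=[S:9])C1`, and C8 is also bonded to S9 and C3. C3 and C7 carry one hydrogen each, and S9 carries none. The step drawn here, read from left to right, is a four-electron ring opening of a 2H-thiete.

What is each molecule? The reactant is a four-membered ring of three carbons and one sulfur, with one carbon-carbon double bond in the ring. That double bond joins C3 and C7, and C8 is a stereocentre as drawn. The product is an open-chain thioaldehyde, with the cyclopentyl group at one end of the chain and S9 at the other.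

Which bonds differ between the two sides? S9-C8 breaks, which opens the ring. C7-S9 rises to a double bond. C3-C8 rises to a double bond, drawn trans. C7-C3 drops to a single bond.

Both levels are run on one set of geometries, from B3LYP-D3(BJ)/def2-SVP; the energies are electronic, in the gas phase; each reaction energy is taken between the reactant and the product, each at its lowest located minimum. At M06-2X/def2-TZVP this step's reaction energy is -5.0 kcal/mol; at ωB97M-V/def2-TZVP it is -3.8 kcal/mol: the reaction energy shifts by +1.2 kcal/mol. Over 106 counted steps of this class, the shift has a median of +1.4 kcal/mol, eight of ten from +0.6 kcal/mol to +2.1 kcal/mol; this step is among those counted and lies inside that span. With a further step of this class in hand, the estimate of the reaction energy at ωB97M-V/def2-TZVP is the value at M06-2X/def2-TZVP plus 1.4 kcal/mol, give or take 0.8 kcal/mol, as far as that span reaches from the median; the margin is on the shift between the two levels alone, not on how accurate either level is; the margin, 0.8 kcal/mol, is more than half of the median's 1.4 kcal/mol: the rule tells which way the reaction energy shifts rather than by how much. On this step: -5.0 kcal/mol plus 1.4 kcal/mol gives -3.6 kcal/mol; the value computed at ωB97M-V/def2-TZVP is -3.8 kcal/mol, 0.2 kcal/mol away, inside the margin; the rule aside, 1.2 kcal/mol separates the value at M06-2X/def2-TZVP from the value at ωB97M-V/def2-TZVP.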